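My step shifts two oxygen atoms between two neighbouring carbons: how far is its barrier corrected, which way, and what margin do I keep on a further step of this sort?

Start from what is drawn in `C[O:1][C:6](C)(C)[CH:3](O)[OH:9]>>C[O:1][CH:3](O)[C:6](C)(C)[OH:9]`: C6 bears two methyl groups and the methoxy oxygen O1, and its neighbour C3 bears one hydrogen and two hydroxyl groups, one of them built on O9.

This step is classed by the bonds that change in it: two carbon-oxygen bonds form and two carbon-oxygen bonds break; the other members are steps that start from one molecule, taken from two public data sets and computed anew, that share this pattern.

For the class it counts which bonds change and which of them share an atom, nothing else in the molecule; no member has more than 9 non-hydrogen atoms.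

Now take the molecules one at a time. The reactant `C[O:1][C:6](C)(C)[CH:3](O)[OH:9]` is a geminal diol at C3 with a methyl ether at C6, and the atoms that react are C3, C6, O1 and O9. O1 carries a methyl group and O9 carries a hydrogen. Reactant and product are isomers, each with eight non-hydrogen atoms and no formal charge. At C6, C6-O1 breaks and C6-O9 forms. At C3, C3-O9 breaks and C3-O1 forms. At the saddle point the reacting atoms form a ring of four atoms. The product `C[O:1][CH:3](O)[C:6](C)(C)[OH:9]` has C3 bearing the methoxy group with a hydroxyl group and a hydrogen, a hemiacetal carbon, and C6 bearing a hydroxyl group with two methyl groups, a tertiary alcohol.

One level throughout, B3LYP-D3(BJ)/def2-SVP, geometries and harmonic frequencies included; 298.15 K, an ideal gas at 1 atm; in this class one molecule passes through the saddle point; each barrier is taken from the minimum at the reactant end of the path.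

Three terms lead from the electronic barrier to the free energy of activation: zero-point energy, thermal enthalpy, and minus the temperature times the entropy, each as a change.

A correction of -4.0 kcal/mol leads from this step's barrier of 79.4 kcal/mol in electronic energy to 75.4 kcal/mol in free energy.

Taken alone the entropy term amounts to -0.8 kcal/mol; with one molecule, translation is kept and rotation nearly so, and what changes is vibration.

Over 127 counted steps of the class: a median correction of -3.5 kcal/mol, -4.9 kcal/mol to -2.6 kcal/mol for four in five; this step's correction lies inside that range.

On a further step of the class take 3.5 kcal/mol off the electronic barrier and keep a margin of 1.4 kcal/mol: that held in at least four of five counted steps.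

The rule's answer for this step is 75.9 kcal/mol, the calculated barrier 75.4 kcal/mol; they part by 0.5 kcal/mol: inside the margin.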